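Question: how high is the barrier of the step `COC[CH2:9][OH:8].C1C[C:3](=[O:6])C1>>COC[CH:9]=[O:8].C1C[CH:3]([OH:6])C1`, and by how much does that number differ from one level of theory to another?

Answer: begin with the groups on the reacting atoms. In the alcohol, C9 carries the hydroxyl oxygen O8, the hydrogen H9, a second hydrogen and a methoxymethyl group. In the ketone, C3 is the carbonyl carbon, double-bonded to O6 and flanked by two methylene groups, and the three carbons and C3 make up a four-membered ring. The step drawn here, read from left to right, is an uncatalysed transfer of two hydrogens from an alcohol to a carbonyl group. Two bonds form, H9-C3 and H8-O6, and two break, H9-C9 and O8-H8. On the drawn structures, C9-O8 rises to a double bond and C3-O6 drops to a single bond.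

The saddle point and the minima on both sides were optimised at B3LYP-D3(BJ)/def2-SVP, and every other level here is a single point on those geometries. Two questions are open. What do the barrier and the reaction energy come to at each level? How large is each shift against the geometry's own level?

Unless the sentence names something else, read every energy as electronic energy at B3LYP-D3(BJ)/def2-SVP in the gas phase and every barrier as measured from the separated molecules. The calculation gives a 23.0 kcal/mol barrier above the separated molecules, in electronic energy at B3LYP-D3(BJ)/def2-SVP in the gas phase. For the two sides of the step it finds a reaction energy of 8.9 kcal/mol between the separate, relaxed molecules of the two sides, in electronic energy at B3LYP-D3(BJ)/def2-SVP in the gas phase.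

Now take B3LYP-D3(BJ)/def2-TZVP, which differs from the geometry's own level in the basis set alone. This single point yields a 28.3 kcal/mol barrier above the separated molecules, in electronic energy at B3LYP-D3(BJ)/def2-TZVP//B3LYP-D3(BJ)/def2-SVP in the gas phase. Beside that barrier stands a reaction energy of 9.2 kcal/mol between the separate, relaxed molecules of the two sides, in electronic energy at B3LYP-D3(BJ)/def2-TZVP//B3LYP-D3(BJ)/def2-SVP in the gas phase. From B3LYP-D3(BJ)/def2-SVP to B3LYP-D3(BJ)/def2-TZVP//B3LYP-D3(BJ)/def2-SVP the barrier, counted from the separated molecules, rises by 5.3 kcal/mol; both barriers are in electronic energy in the gas phase.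

What happens when that basis set stays and another functional takes over? With PBE0-D3(BJ)/def2-TZVP, the computed step has a 25.0 kcal/mol barrier above the separated molecules, in electronic energy at PBE0-D3(BJ)/def2-TZVP//B3LYP-D3(BJ)/def2-SVP in the gas phase. The two sides are separated by a reaction energy of 9.1 kcal/mol between the separate, relaxed molecules of the two sides, in electronic energy at PBE0-D3(BJ)/def2-TZVP//B3LYP-D3(BJ)/def2-SVP in the gas phase. From B3LYP-D3(BJ)/def2-SVP to PBE0-D3(BJ)/def2-TZVP//B3LYP-D3(BJ)/def2-SVP the barrier, counted from the separated molecules, rises by 2.0 kcal/mol; both barriers are in electronic energy in the gas phase.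

The same basis set serves for ωB97X-D/def2-TZVP. The step now comes out with a 30.9 kcal/mol barrier above the separated molecules, in electronic energy at ωB97X-D/def2-TZVP//B3LYP-D3(BJ)/def2-SVP in the gas phase. Its companion figure is a reaction energy of 8.9 kcal/mol between the separate, relaxed molecules of the two sides, in electronic energy at ωB97X-D/def2-TZVP//B3LYP-D3(BJ)/def2-SVP in the gas phase. From B3LYP-D3(BJ)/def2-SVP to ωB97X-D/def2-TZVP//B3LYP-D3(BJ)/def2-SVP the barrier, counted from the separated molecules, rises by 7.9 kcal/mol; both barriers are in electronic energy in the gas phase.

One single point remains, and it differs from the geometry's own level in both functional and basis set. The calculation arrives there at a 31.0 kcal/mol barrier above the separated molecules, in electronic energy at M06-2X/6-311+G(d,p)//B3LYP-D3(BJ)/def2-SVP in the gas phase. For the two sides it has a reaction energy of 8.7 kcal/mol between the separate, relaxed molecules of the two sides, in electronic energy at M06-2X/6-311+G(d,p)//B3LYP-D3(BJ)/def2-SVP in the gas phase. From B3LYP-D3(BJ)/def2-SVP to M06-2X/6-311+G(d,p)//B3LYP-D3(BJ)/def2-SVP the barrier, counted from the separated molecules, rises by 8.0 kcal/mol; both barriers are in electronic energy in the gas phase.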